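`C[S:5]Cc1ccccc1F.C[CH:7](C)[Br:6]`

I look at what is drawn. S5 carries a methyl group and a benzyl group. The benzyl ring has six carbons, and a fluorine is bonded to the ring carbon next to the one bearing the methylene. C7 carries two methyl groups, one hydrogen and Br6. So C7 is a secondary carbon with a bromine on it.

I write the step down: `C[S:5]Cc1ccccc1F.C[CH:7](C)[Br:6]>>C[S@@+:5](Cc1ccccc1F)[CH:7](C)C.[Br-:6]`. As drawn, from left to right, this step is a bimolecular alkylation of a sulfide by an alkyl halide to a sulfonium salt.

I read the changes off the two sides. S5-C7 forms. C7-Br6 breaks. The product has three carbon neighbours on S5 and a formal positive charge there. Br6 stands alone as an anion.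

What about the height of the climb? From these structures one would expect a polarizable sulfur to be good at attacking a carbon-bromine bond. The forecaster reasoned that the fluorine would make the sulfide a marginally weaker nucleophile than a plain dialkyl sulfide. It reasoned that the effect on S5 would be small because the ring stood one carbon removed. The forecaster expected the two methyl groups on C7 to push the barrier clearly above that of a simple methyl transfer. The forecaster expected the polar continuum to stabilise the separated charges, and it expected a reaction slightly uphill.

Now I want the barrier itself. I fix the convention: unless something else is named, an energy here is an electronic energy at ωB97M-V/def2-TZVP on geometries from B3LYP-D3(BJ)/ma-def2-SVP (with p functions on hydrogen) in a conductor-like polarizable continuum model of acetonitrile, and a barrier is counted from the separated molecules; the geometries were optimised in that medium too. The calculation gives a 19.5 kcal/mol barrier in electronic energy above the separated molecules at ωB97M-V/def2-TZVP//B3LYP-D3(BJ)/ma-def2-SVP (with p functions on hydrogen) in a conductor-like polarizable continuum model of acetonitrile. The blind forecast of 26.0 kcal/mol for the barrier in electronic energy above the separated molecules at ωB97M-V/def2-TZVP//B3LYP-D3(BJ)/ma-def2-SVP (with p functions on hydrogen) in a conductor-like polarizable continuum model of acetonitrile lies 6.5 kcal/mol over the calculated value.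

That is one number for this saddle point. I go on through the kinds of energy. Zero-point energy comes next, and I write down a 19.2 kcal/mol barrier in electronic energy with zero-point energy above the separated molecules at ωB97M-V/def2-TZVP//B3LYP-D3(BJ)/ma-def2-SVP (with p functions on hydrogen) in a conductor-like polarizable continuum model of acetonitrile. Enthalpy is my next stop, with a 19.8 kcal/mol barrier in enthalpy above the separated molecules at ωB97M-V/def2-TZVP//B3LYP-D3(BJ)/ma-def2-SVP (with p functions on hydrogen) in a conductor-like polarizable continuum model of acetonitrile.

The free energy of activation is the gap in free energy between the saddle point and the separated reactants, the quantity that enters a rate expression. I begin with the harmonic treatment, which yields a 29.4 kcal/mol barrier in free energy (harmonic, 1 atm) above the separated molecules at ωB97M-V/def2-TZVP//B3LYP-D3(BJ)/ma-def2-SVP (with p functions on hydrogen) in a conductor-like polarizable continuum model of acetonitrile. Treating the low modes after Grimme, I arrive at a 31.3 kcal/mol barrier in free energy (low modes after Grimme, 1 atm) above the separated molecules at ωB97M-V/def2-TZVP//B3LYP-D3(BJ)/ma-def2-SVP (with p functions on hydrogen) in a conductor-like polarizable continuum model of acetonitrile. Then I change the standard state, and the harmonic treatment yields a 27.5 kcal/mol barrier in free energy (harmonic, 1 M) above the separated molecules at ωB97M-V/def2-TZVP//B3LYP-D3(BJ)/ma-def2-SVP (with p functions on hydrogen) in a conductor-like polarizable continuum model of acetonitrile. With the Grimme treatment I note a 29.4 kcal/mol barrier in free energy (low modes after Grimme, 1 M) above the separated molecules at ωB97M-V/def2-TZVP//B3LYP-D3(BJ)/ma-def2-SVP (with p functions on hydrogen) in a conductor-like polarizable continuum model of acetonitrile.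

I turn to the level of theory. Keeping the structures of the saddle point and of the minima on both sides as B3LYP-D3(BJ)/ma-def2-SVP (with p functions on hydrogen) gave them, the barrier in electronic energy above the separated molecules in a conductor-like polarizable continuum model of acetonitrile is 12.3 kcal/mol at B3LYP-D3(BJ)/ma-def2-SVP (with p functions on hydrogen), 20.2 kcal/mol at M06-2X/def2-TZVP, 17.3 kcal/mol at PBE0-D3(BJ)/def2-TZVP, 19.6 kcal/mol at ωB97X-D/def2-TZVP and 19.5 kcal/mol at ωB97M-V/def2-TZVP.

The medium is my last variable. I take the medium of the geometry: going from the gas phase to a conductor-like polarizable continuum model of acetonitrile at B3LYP-D3(BJ)/ma-def2-SVP (with p functions on hydrogen), both on the geometries optimised in a conductor-like polarizable continuum model of acetonitrile, in electronic energy, lowers the barrier, counted from the separated molecules, by 9.6 kcal/mol. I try a second continuum: going from the gas phase to a conductor-like polarizable continuum model of dichloromethane at B3LYP-D3(BJ)/ma-def2-SVP (with p functions on hydrogen), both on the geometries optimised in a conductor-like polarizable continuum model of acetonitrile, in electronic energy, lowers the barrier, counted from the separated molecules, by 8.5 kcal/mol. I try a third: going from the gas phase to a conductor-like polarizable continuum model of water at B3LYP-D3(BJ)/ma-def2-SVP (with p functions on hydrogen), both on the geometries optimised in a conductor-like polarizable continuum model of acetonitrile, in electronic energy, lowers the barrier, counted from the separated molecules, by 9.9 kcal/mol.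

Where does the step lead? The path closes with a -8.1 kcal/mol reaction energy in electronic energy between the minima at the two ends of the path at ωB97M-V/def2-TZVP//B3LYP-D3(BJ)/ma-def2-SVP (with p functions on hydrogen) in a conductor-like polarizable continuum model of acetonitrile. The geometry's method gives a -8.4 kcal/mol reaction energy in electronic energy between the minima at the two ends of the path at B3LYP-D3(BJ)/ma-def2-SVP (with p functions on hydrogen) in a conductor-like polarizable continuum model of acetonitrile. The two sides come to a -4.4 kcal/mol reaction energy in electronic energy between the separate, relaxed molecules of the two sides at ωB97M-V/def2-TZVP//B3LYP-D3(BJ)/ma-def2-SVP (with p functions on hydrogen) in a conductor-like polarizable continuum model of acetonitrile. The blind forecast of 4.0 kcal/mol for the reaction energy in electronic energy between the separate, relaxed molecules of the two sides at ωB97M-V/def2-TZVP//B3LYP-D3(BJ)/ma-def2-SVP (with p functions on hydrogen) in a conductor-like polarizable continuum model of acetonitrile lies 8.4 kcal/mol over the calculated value.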